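`COC(=O)c1ccc([C@H:8]([CH3:4])[O:2][C:5](C)=[O:1])cc1>>COC(=O)c1ccc([CH:8]=[CH2:4])cc1.C[C:5](=[O:2])[OH:1]`

`COC[C@H:8]([CH3:4])[O:2][C:5](C)=[O:1]>>COC[CH:8]=[CH2:4].C[C:5](=[O:2])[OH:1]`

The two reactions shown share their class: either one, taken from left to right as drawn, is an ester pyrolysis (syn elimination of an acid from a carboxylic or carbonic ester).

One thing differs between the two drawings: the group on C8. The 4-(methoxycarbonyl)phenyl member has a benzene ring there, joined to C8 through one ring carbon, with the methyl ester at the ring position opposite that carbon. The methoxymethyl member has a methylene carbon on C8, and that methylene carries the methoxy oxygen, so this oxygen stands one carbon away from C8.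

Left-hand side, both members: a single molecule, an acetate ester. C8 carries one hydrogen, the methyl carbon C4, the varied group and the ester oxygen O2. O2 is joined to C5, and C5 is double-bonded to O1. H4 is one of the three hydrogens on C4.

Right-hand side, both members: two molecules, an alkene that holds C8 and C4, and acetic acid that holds C5, O1, O2 and H4.

Bond changes, the same in both members: H4-O1 is new. H4-C4 and C8-O2 are gone. C4-C8 rises to a double bond, O2-C5 rises to a double bond, and C5-O1 drops to a single bond.

The varied group stays on C8 on both sides. On the left, C8 is the carbon bearing O2; on the right, C8 is an alkene carbon. So the group sits directly on an atom whose bonds change.

One definition serves both members: right-hand side less left-hand side, taken between the separate, relaxed molecules of the two sides; the structures of reactants and products were optimised once, at B3LYP-D3(BJ)/def2-SVP, and their harmonic frequencies come from that level too; two reaction energies within 1.0 kcal/mol of each other are too close to call; otherwise the more negative one is named as the lower; the reaction energies compared come from the single level B3LYP-D3(BJ)/def2-SVP, for the gas phase; free energy is meant at 298.15 K, with each molecule as an ideal gas at 1 atm; both reactions split one molecule into two; the entropy gained with the new free motion enters only the free energy, with a minus sign.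

The 4-(methoxycarbonyl)phenyl member has a reaction energy of 19.0 kcal/mol in electronic energy, the methoxymethyl member one of 24.4 kcal/mol: a difference of 5.4 kcal/mol, and the 4-(methoxycarbonyl)phenyl member lies lower.

In free energy the reaction energy of the 4-(methoxycarbonyl)phenyl member is 5.1 kcal/mol and that of the methoxymethyl member 8.9 kcal/mol; the 4-(methoxycarbonyl)phenyl member's reaction energy is the lower of the two, by 3.8 kcal/mol.

Subtracting the 4-(methoxycarbonyl)phenyl member's reaction energy from the methoxymethyl member's gives the energy of a formal exchange: the methoxymethyl member's reaction forwards, the 4-(methoxycarbonyl)phenyl member's backwards.

From electronic energy to free energy, -13.9 kcal/mol is the shift of the 4-(methoxycarbonyl)phenyl member's reaction energy and -15.5 kcal/mol that of the methoxymethyl member's; with its sign, the difference is +5.4 kcal/mol before and +3.8 kcal/mol after the change, 1.6 kcal/mol apart.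

From 168 reactions of this class 156 pairs were formed and counted: a pair's difference changes by a median of 0.5 kcal/mol, against 14.8 kcal/mol for a reaction energy alone, both as sizes; in eight pairs out of ten the change is 1.0 kcal/mol or less; a lower member is named in electronic energy in 87 pairs; in free energy that member stays lower in 72, gives way in none, and the call is too close in 15; this pair was itself counted.

If a further pair from the class is to be judged, no correction is applied: the difference in electronic energy is taken over in free energy, and eight times out of ten that misses by 1.0 kcal/mol or less; the ranking is kept in 72 of 87 ranked pairs; for a single reaction energy the median shift is 14.8 kcal/mol, two times the difference's 0.5 kcal/mol or more; the counts compare one setting with the other and give no verdict on the harmonic treatment.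

In this pair the difference changes by 1.6 kcal/mol, outside the rule's 1.0 kcal/mol; in electronic energy as in free energy, the lower reaction energy belongs to the 4-(methoxycarbonyl)phenyl member.

How often such an estimate holds was counted on some computed cases of the class; for further cases it may hold less often.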